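`O=C[C:9]1=[C:3](c2ccccc2)[CH2:2][C:5](=[O:6])[CH2:1]1`

A: The ketone carbon C5 sits in the ring between two methylene carbons, C1 and C2. C9 carries the aldehyde group, C3 carries a phenyl ring, and a double bond joins C9 to C3. The step as drawn is `O=C[C:9]1=[C:3](c2ccccc2)[CH2:2][C:5](=[O:6])[CH2:1]1>>O=C[C:9]([C:3](c1ccccc1)=[CH2:2])=[CH2:1].[C-:5]#[O+:6]`.

B: The ring of the reactant has five atoms. What has to change?

A: Two bonds break, C2-C5 and C1-C5, and C5 leaves with O6 as carbon monoxide. C2-C3 rises to a double bond, C9-C1 rises to a double bond, C5-O6 rises to a triple bond, and C3-C9 drops to a single bond.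

A: As drawn, from left to right, this step is a cheletropic loss of carbon monoxide from a cyclic ketone to a diene.

B: How high is the saddle point of this step? And which number do we call the barrier?

A: Unless something else is named, an energy here is an electronic energy at ωB97M-V/def2-TZVP on geometries from B3LYP-D3(BJ)/def2-SVP in the gas phase, and a barrier is counted from the reactant at its lowest located minimum. On that footing the calculation finds a barrier of 56.2 kcal/mol in electronic energy above the reactant at its lowest located minimum at ωB97M-V/def2-TZVP//B3LYP-D3(BJ)/def2-SVP in the gas phase.

B: Add the zero-point energy. What then?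

A: The step then has a barrier of 53.7 kcal/mol in electronic energy with zero-point energy above the reactant at its lowest located minimum at ωB97M-V/def2-TZVP//B3LYP-D3(BJ)/def2-SVP in the gas phase.

B: And as an enthalpy?

A: That version of the climb is a barrier of 54.1 kcal/mol in enthalpy above the reactant at its lowest located minimum at ωB97M-V/def2-TZVP//B3LYP-D3(BJ)/def2-SVP in the gas phase.

B: Now free energy.

A: Here the step has a barrier of 53.2 kcal/mol in free energy (harmonic, 1 atm) above the reactant at its lowest located minimum at ωB97M-V/def2-TZVP//B3LYP-D3(BJ)/def2-SVP in the gas phase.

B: What about the soft vibrations?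

A: Grimme's treatment gives each vibration an entropy between that of a harmonic oscillator and that of a free rotor, the softer the vibration the closer to the rotor, while zero-point energy and enthalpy stay harmonic. With it the step has a barrier of 53.5 kcal/mol in free energy (low modes after Grimme, 1 atm) above the reactant at its lowest located minimum at ωB97M-V/def2-TZVP//B3LYP-D3(BJ)/def2-SVP in the gas phase.

B: And with the other standard state?

A: The harmonic treatment then brings a barrier of 53.2 kcal/mol in free energy (harmonic, 1 M) above the reactant at its lowest located minimum at ωB97M-V/def2-TZVP//B3LYP-D3(BJ)/def2-SVP in the gas phase. Grimme's treatment brings a barrier of 53.5 kcal/mol in free energy (low modes after Grimme, 1 M) above the reactant at its lowest located minimum at ωB97M-V/def2-TZVP//B3LYP-D3(BJ)/def2-SVP in the gas phase.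

B: Keep the geometries and change the level. What comes out?

A: Keeping the structures of the saddle point and of the minima on both sides as B3LYP-D3(BJ)/def2-SVP gave them, the barrier in electronic energy above the reactant at its lowest located minimum in the gas phase is 55.0 kcal/mol at B3LYP-D3(BJ)/def2-SVP, 55.8 kcal/mol at M06-2X/6-31G(d), 54.2 kcal/mol at M06-2X/def2-TZVP, 62.3 kcal/mol at PBE0-D3(BJ)/def2-SVP and 56.2 kcal/mol at ωB97M-V/def2-TZVP.

B: Take each against the level of the geometry.

A: In electronic energy in the gas phase, the change from B3LYP-D3(BJ)/def2-SVP to M06-2X/6-31G(d)//B3LYP-D3(BJ)/def2-SVP moves the barrier, counted from the reactant at its lowest located minimum, by 0.8 kcal/mol, which counts as about the same.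

B: The next one?

A: In electronic energy in the gas phase, the change from B3LYP-D3(BJ)/def2-SVP to M06-2X/def2-TZVP//B3LYP-D3(BJ)/def2-SVP moves the barrier, counted from the reactant at its lowest located minimum, by 0.8 kcal/mol, which counts as about the same.

B: And the remaining one?

A: In electronic energy in the gas phase, the change from B3LYP-D3(BJ)/def2-SVP to PBE0-D3(BJ)/def2-SVP//B3LYP-D3(BJ)/def2-SVP raises the barrier, counted from the reactant at its lowest located minimum, by 7.4 kcal/mol.

B: Where does the step lead?

A: The path has a reaction energy in electronic energy between the minima at the two ends of the path at B3LYP-D3(BJ)/def2-SVP in the gas phase that comes to 31.8 kcal/mol. The step shows a reaction energy in electronic energy between the minima at the two ends of the path at ωB97M-V/def2-TZVP//B3LYP-D3(BJ)/def2-SVP in the gas phase that comes to 26.6 kcal/mol.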